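`COC(=O)C[N-:6]/[N+:5](C)=[N:9]/C.C[CH:7]=[CH2:8]>>COC(=O)C[N:6]1[N:5](C)[N:9](C)[CH2:8][C@@H:7]1C`

`C/[N:9]=[N+:5](\C)[N-:6]C(=O)C(F)(F)F.C[CH:7]=[CH2:8]>>C[N:9]1[N:5](C)[N:6](C(=O)C(F)(F)F)[C@@H:7](C)[CH2:8]1`

Read from left to right, both reactions drawn here are of one class: each is a 1,3-dipolar cycloaddition of an azimine to an alkene.

Same in both: the alkene is propene, with C7 carrying the methyl group and C8 as the methylene end. The azimine is a chain of three nitrogens, N9, N5 and N6. N9 carries a methyl group. N5, the middle atom, carries a methyl group and the formal plus charge. N6, at the other end, has the formal minus charge.

Two bonds form: N9-C8 and N6-C7. No bond breaks as drawn. N9-N5 drops to a single bond, and C8-C7 drops to a single bond.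

Each product is a neutral saturated five-membered ring, running N6, N5, N9, C8, C7 and back to N6: three nitrogens and two carbons. Methyl groups are on N5, N9 and C7, and C7 is a stereocentre as drawn.

The one changed group is on N6, an atom that gains a bond. In the (methoxycarbonyl)methyl member, N6 carries a methylene group, which carries a methyl ester. In the trifluoroacetyl member, N6 carries the carbonyl carbon directly, and that carbon bears a trifluoromethyl group.

Two barriers that lie 1.0 kcal/mol or less apart count as too close to call; for either member a barrier is the height above the separated molecules; every barrier below is computed at B3LYP-D3(BJ)/def2-SVP in the gas phase; the geometries come from B3LYP-D3(BJ)/def2-SVP for both kinds of energy, the harmonic frequencies from the same level; 298.15 K and 1 atm, ideal gas, are the conditions of the free energies; the free energy, unlike the electronic energy, counts that two separate molecules give up free motion to reach one saddle point. The members are compared by their endo transition states, and the exo ones are left out.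

The barriers in electronic energy are 21.4 kcal/mol for the (methoxycarbonyl)methyl member and 5.0 kcal/mol for the trifluoroacetyl member; the gap is 16.4 kcal/mol, and the lower barrier is the trifluoroacetyl member's.

In free energy, the (methoxycarbonyl)methyl member has a barrier of 35.8 kcal/mol and the trifluoroacetyl member one of 20.1 kcal/mol; the trifluoroacetyl member's is the lower by 15.7 kcal/mol.

With the change of the kind of energy the (methoxycarbonyl)methyl member's barrier moves by +14.4 kcal/mol and the trifluoroacetyl member's by +15.1 kcal/mol; the gap between the two, counted as the trifluoroacetyl member's barrier less the (methoxycarbonyl)methyl member's, changes from -16.4 kcal/mol to -15.7 kcal/mol, by 0.7 kcal/mol.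

With 192 pairs of 165 reactions of this class counted, a barrier's move has a median size of 15.6 kcal/mol, a gap's move one of 0.5 kcal/mol, and eight of ten gaps move by no more than 0.9 kcal/mol; 120 of the pairs have a gap that is called in electronic energy: in free energy the order is kept in 101 of these, turned round in none and too close to call in 19; this pair is among those counted.

If a further pair of this class is in question, take the gap in electronic energy as the estimate of the gap in free energy, usually to within 0.9 kcal/mol; the barriers themselves move at least twice as far: 15.6 kcal/mol in the median against 0.5 kcal/mol; these numbers leave aside how near the harmonic treatment comes to the truth.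

Here the gap moves by 0.7 kcal/mol, which is within the allowance of 0.9 kcal/mol; the pair's order holds: the trifluoroacetyl member has the lower barrier in electronic energy and in free energy.

How often such an estimate holds was counted on some computed cases of the class; for further cases it may hold less often.

Outside that comparison, on the same geometries, the more reliable ωB97M-V/def2-TZVP gives electronic barriers of 27.8 kcal/mol for the (methoxycarbonyl)methyl member and 12.1 kcal/mol for the trifluoroacetyl member.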